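At the reactant end of the path stand two ketenes, `CC[CH:2]=[C:4]=O` and `CC(C)[CH:7]=[C:5]=O`, with every bond as drawn on the left-hand side. The whole step is drawn as `CC[CH:2]=[C:4]=O.CC(C)[CH:7]=[C:5]=O>>CC[C@H:2]1[C:4](=O)[C@H:7](C(C)C)[C:5]1=O`. The step drawn here, read from left to right, is a [2+2] cycloaddition of two ketenes to a cyclobutane-1,3-dione.

As a synthetic chemist, I start by reading the labels. In each ketene there is one carbon that carries a hydrogen and an alkyl group, and one carbon that carries the oxygen. The first ketene has an ethyl group on C2, and its oxygen sits on C4. The second has an isopropyl group on C7, and its oxygen sits on C5.

Two bonds form: C2-C5 and C4-C7. Each joins the alkyl-bearing carbon of one ketene to the oxygen-bearing carbon of the other. C2-C4 drops to a single bond, and C7-C5 drops to a single bond. C4 and C5 each keep their oxygen as a carbonyl group. The ethyl group stays on C2 and the isopropyl group stays on C7.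

The product as drawn is a four-membered carbon ring with two carbonyl groups opposite each other. Going round it, the atoms run C2, C4, C7, C5 and back to C2. The two new bonds are of one kind, but they differ in the group on the alkyl-bearing carbon: ethyl for C2-C5 and isopropyl for C4-C7.

Anyone who wants to make this ring from these two ketenes has three plain questions. How high is the climb? Where on the path does the transition state lie? Do the two new bonds change together, or one after the other?

Energies are given in electronic energy at B3LYP-D3(BJ)/def2-SVP in the gas phase, unless something else is named, and a barrier is counted from the complex of the two partners. The bond orders are of Wiberg's kind, in the IAO basis and the charges are IAO charges.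

Take the two new bonds and look at their lengths and bond orders, next to the energy. 34% into the stretch of the path in which the bonds change, the electronic energy at B3LYP-D3(BJ)/def2-SVP in the gas phase stands at 17.9 kcal/mol above the complex of the two partners; C2-C5 is 1.71 Å long (bond order 0.66), C4-C7 is 2.69 Å long (0.14).

Now for the height of the climb. It comes out as a barrier of 17.9 kcal/mol in electronic energy above the complex of the two partners at B3LYP-D3(BJ)/def2-SVP in the gas phase. Beside it stands a barrier of 20.5 kcal/mol in electronic energy above the complex of the two partners at ωB97M-V/def2-TZVP//B3LYP-D3(BJ)/def2-SVP in the gas phase.

Where on the path is the transition state? The transition state comes at 34% of the stretch of the path in which the bonds change. Judged by how far the bond changes have come, the transition state is central.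

That leaves the question of the two new bonds, taken one against the other. Along the path C2-C5 changes before C4-C7. C2-C5 reaches half of its change at 25% of the stretch of the path in which the bonds change, and C4-C7 reaches half of its change at 57% of that stretch.

How many stages does the path have? The path has a single stage.

The next thing to look at is the same pair of bonds, on the far side of the transition state. 75% into the stretch of the path in which the bonds change, the electronic energy at B3LYP-D3(BJ)/def2-SVP in the gas phase stands at 5.1 kcal/mol above the complex of the two partners; C2-C5 is 1.55 Å long (bond order 0.89), C4-C7 is 1.98 Å long (0.64). The point at 75% of that stretch is not the path's end: its energy stands 32.8 kcal/mol above the minimum at the product end of the path. The step has a reaction energy of -27.7 kcal/mol in electronic energy between the minima at the two ends of the path at B3LYP-D3(BJ)/def2-SVP in the gas phase.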